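What does the barrier of the step `CC(=O)[CH:6]=[N+:5]=[N-:2].COC(=O)O[CH:9]=[C:7](C)C>>COC(=O)O[C@H:9]1[C@H:6](C(C)=O)[N:5]=[N:2][C:7]1(C)C` come to at each of three levels of theory, and how far do those numbers differ?

C6-C9 and N2-C7 are the two bonds that have to be made. C6-N5 drops to a single bond, and C9-C7 drops to a single bond. Reading the structures, C6 is the diazo carbon, which carries the acetyl group and one hydrogen, and N2 is the terminal nitrogen. On the alkene, C9 carries one hydrogen and the oxygen of the carbonate group, while C7 carries two methyl groups. C6 is joined to C9 and N2 to C7, so a ring closes through C9, C6, N5, N2 and C7, a ring of five atoms in the drawn product.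

As drawn, from left to right, this step is a 1,3-dipolar cycloaddition of a diazo compound to an alkene.

At the saddle point the reacting atoms form a ring of five atoms, and the shape is s-cis: the oxygen of the carbonyl group on C6 lies on the same side of its bond to C6 as the double bond C6-N5. This saddle point and the minima on both sides were optimised at B3LYP-D3(BJ)/def2-SVP, and M06-2X/def2-TZVP and PBE0-D3(BJ)/def2-TZVP are single points on those structures.

Two things are open. What does moving to each single-point level do to the barrier, and what barrier stands at each level? Here the level is B3LYP-D3(BJ)/def2-SVP in the gas phase, energies are told in electronic energy and a barrier is measured from the separated molecules, save where something else is named.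

The shifts come first. Going from B3LYP-D3(BJ)/def2-SVP to M06-2X/def2-TZVP//B3LYP-D3(BJ)/def2-SVP, in electronic energy in the gas phase, raises the barrier, counted from the separated molecules, by 7.8 kcal/mol. The remaining level comes next: going from B3LYP-D3(BJ)/def2-SVP to PBE0-D3(BJ)/def2-TZVP//B3LYP-D3(BJ)/def2-SVP, in electronic energy in the gas phase, raises the barrier, counted from the separated molecules, by 3.9 kcal/mol.

Now the barriers themselves, with the level of the geometry in front and the other two in the same order. Keeping the structures of the saddle point and of the minima on both sides as B3LYP-D3(BJ)/def2-SVP gave them, the barrier in electronic energy above the separated molecules in the gas phase is 15.4 kcal/mol at B3LYP-D3(BJ)/def2-SVP, 23.2 kcal/mol at M06-2X/def2-TZVP and 19.3 kcal/mol at PBE0-D3(BJ)/def2-TZVP.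

A further question concerns the whole step, from the two reactants to the ring: what energy does it release or take up at each level? The calculation gives a reaction energy of -26.9 kcal/mol in electronic energy between the separate, relaxed molecules of the two sides at B3LYP-D3(BJ)/def2-SVP in the gas phase. Single points on the same structures yield a reaction energy of -27.6 kcal/mol in electronic energy between the separate, relaxed molecules of the two sides at M06-2X/def2-TZVP//B3LYP-D3(BJ)/def2-SVP in the gas phase. Beside these stands a reaction energy of -29.7 kcal/mol in electronic energy between the separate, relaxed molecules of the two sides at PBE0-D3(BJ)/def2-TZVP//B3LYP-D3(BJ)/def2-SVP in the gas phase.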